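`CCC(=O)[N-:8][N+:4](C)=[CH2:5].FC(F)(F)[C:3]#[CH:2]>>CCC(=O)[N:8]1[N:4](C)[CH2:5][CH:2]=[C:3]1C(F)(F)F`

`CCC(=O)[N-:8][N+:4](C)=[CH2:5].C[C:3]#[CH:2]>>CCC(=O)[N:8]1[N:4](C)[CH2:5][CH:2]=[C:3]1C`

Read from left to right, both reactions drawn here are of one class: each is a 1,3-dipolar cycloaddition of an azomethine imine to an alkyne.

Both reactions start from the same azomethine imine. Its N4 carries a methyl group, the formal positive charge and a double bond to the methylene carbon C5, and its N8 carries the formal negative charge and a propanoyl group. The chain C5, N4, N8 is the part that reacts, in the trifluoromethyl member and in the methyl member alike. The partner in each is a terminal alkyne with the triple bond C2-C3: C2 carries a hydrogen, C3 carries the substituent. Two new bonds form in each: C5-C2 forms at one end, N8-C3 at the other. C5-N4 drops to a single bond, and C2-C3 stands as a double bond in the product. No bond breaks as drawn. The one change from member to member is the group on C3: a trifluoromethyl group in the trifluoromethyl member, a methyl group in the methyl member. It sits directly on a reacting atom, one that takes on a new bond. Each product is a five-membered ring of N8, N4, C5, C2 and C3, with the two nitrogens bonded to each other, the propanoyl group on N8, the methyl group on N4 and the varied group on C3, next to N8.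

Either member's barrier starts from the separated molecules; the numbers compared are electronic energies in the gas phase; two barriers that lie 1.0 kcal/mol or less apart count as too close to call; each structure is the one optimised at B3LYP-D3(BJ)/def2-SVP, whatever the level of its energy.

The trifluoromethyl member comes to a barrier of 10.5 kcal/mol at M06-2X/def2-TZVP, the methyl member to one of 14.3 kcal/mol: the two lie 3.8 kcal/mol apart, and the trifluoromethyl member has the lower barrier.

For the trifluoromethyl member the barrier at ωB97M-V/def2-TZVP is 9.9 kcal/mol, for the methyl member it is 13.7 kcal/mol; between the two lies a gap of 3.8 kcal/mol, the trifluoromethyl member being the lower.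

Set against M06-2X/def2-TZVP, ωB97M-V/def2-TZVP moves the trifluoromethyl member's barrier by -0.6 kcal/mol and the methyl member's by -0.6 kcal/mol: taken as the methyl member's barrier less the trifluoromethyl member's, the gap is +3.8 kcal/mol before the change and after, the same to the tenth.

Over 158 counted pairs, made of 167 reactions of this class, by size, the median move is 1.0 kcal/mol for a barrier and 0.2 kcal/mol for a gap, and eight gaps of ten move by 0.3 kcal/mol or less; counted over the 119 pairs whose gap is called at M06-2X/def2-TZVP: the same order at ωB97M-V/def2-TZVP in 119, the other order in none, too close to call in none; this pair is among those counted.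

Should a further pair of this class come up, the gap at ωB97M-V/def2-TZVP is usually found within 0.3 kcal/mol of the gap at M06-2X/def2-TZVP; a barrier by itself moves by 1.0 kcal/mol in the median, at least twice as far as a gap (0.2 kcal/mol); these numbers are on the change of level alone, not on how true either level is.

The gap of this pair moves by 0.0 kcal/mol, which lies within the 0.3 kcal/mol that covers eight cases of ten; the pair's order holds: the trifluoromethyl member has the lower barrier at M06-2X/def2-TZVP and at ωB97M-V/def2-TZVP.

How often such an estimate holds was counted on some computed cases of the class; for further cases it may hold less often.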